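Given `Clc1ccc(/[CH:7]=[S+:4]/[O-:1])cc1.c1coc([C:9]#[CH:8])c1>>Clc1ccc([C@@H:7]2[S:4][O:1][C:9](c3ccco3)=[CH:8]2)cc1`, the forecaster thought of a three-atom unit closing onto a triple bond. The step drawn here, read from left to right, is a 1,3-dipolar cycloaddition of a sulfine (a thiocarbonyl oxide) to an alkyne. Partner A is `[O-:1]/[S+:4]=[CH:7]/c1ccc(Cl)cc1`, which bears O1, S4 and C7, and partner B is `[CH:8]#[C:9]c1ccco1`, which bears C8 and C9.

What can be read off the drawing without any calculation? C7 carries the chlorophenyl ring and is doubly bonded to S4, and S4 carries O1. C8 is the terminal carbon of the triple bond, and C9 bears the furan ring. The two bonds that form are C7-C8 and O1-C9. The new ring holds O1, S4, C7, C8 and C9, five atoms in all, and in it C7-S4 drops to a single bond and C8-C9 to a double bond.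

The drawing leaves open how the two new bonds share the work. The forecaster reasoned that C7 was the soft terminus with the larger frontier-orbital coefficient. It expected C7 to attack C8, whose coefficient the furan ring on C9 should enlarge. The forecaster thought the hard oxygen terminus carried a smaller coefficient, so O1-C9 should trail C7-C8. The forecaster concluded that the carbon-carbon bond would be considerably further on at the saddle point than the carbon-oxygen bond.

What about the height of the climb? The forecaster argued that an alkyne was a poorer target than an alkene, since its pi system was stiffer and less polarizable. The forecaster reasoned that this stiffness would push the barrier up. And where on the path should the saddle point lie? The forecaster pictured partial bonding at both centres, and it concluded that the transition state would sit roughly midway.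

Now the calculation, one question at a time. Is there a true saddle point to measure? The optimised structure has a single imaginary frequency of 421i cm-1. The next thing to know is the distance across each new bond. Across the carbon-carbon gap the saddle point has a C7-C8 distance of 2.04 Å at the transition state. The forecast of 2.15 Å for C7-C8 was 0.11 Å too long, which counts as a hit. The oxygen side of the ring shows an O1-C9 distance of 2.55 Å. The forecast of 2.45 Å for O1-C9 was 0.10 Å too short, which counts as a hit. The bonds of the finished ring give the scale, with a C7-C8 distance of 1.51 Å at the product end of the path and an O1-C9 distance of 1.36 Å.

How much bond stands at those distances? Bond orders are Wiberg bond orders in the IAO basis and charges are IAO charges, at B3LYP-D3(BJ)/def2-SVP. The saddle point carries C7-C8 with a bond order of 0.43 at the transition state and O1-C9 with a bond order of 0.16. C7-C8 has made 43% of its change in bond order, and O1-C9 has made 15% of its change in bond order. The two forming bonds have made 29% of their change in bond order on average. The blind forecast that the transition state would be central does not hold: this is an early transition state. Along the path O1-C9 lags behind C7-C8. And the motion over the saddle point? C7-C8 makes up 88% of the stretching of the two forming bonds in the imaginary mode. Does anything stand between the two ends of the path? The path has a single stage.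

Which way does charge move between the partners? At the saddle point, partner B has given up 0.08 e of charge at the transition state. The orbitals come next, and with them the energies. Energies are given in electronic energy with zero-point energy at B3LYP-D3(BJ)/def2-TZVP//B3LYP-D3(BJ)/def2-SVP in the gas phase, unless something else is named, and a barrier is counted from the complex of the two partners. Which pair of frontier orbitals lies closer? The gap from the HOMO of partner A to the LUMO of partner B at B3LYP-D3(BJ)/def2-SVP, 5.4 eV, is larger than the gap from the HOMO of partner B to the LUMO of partner A at B3LYP-D3(BJ)/def2-SVP, 3.4 eV.

What does reaching the saddle point cost the two partners, and what does their contact pay back? The 10.9 kcal/mol of electronic energy to distort partner A, the 8.2 kcal/mol of electronic energy to distort partner B and the electronic interaction energy of -9.6 kcal/mol between them add up to the barrier of 9.5 kcal/mol in electronic energy above the separated molecules at B3LYP-D3(BJ)/def2-SVP in the gas phase. How much does the path release at its far end? The calculation finds a reaction energy in electronic energy with zero-point energy between the minima at the two ends of the path at B3LYP-D3(BJ)/def2-TZVP//B3LYP-D3(BJ)/def2-SVP in the gas phase that comes to -34.8 kcal/mol.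

One height remains to be asked for, the one counted from the complex. For that climb the calculation gives a barrier in electronic energy with zero-point energy above the complex of the two partners at B3LYP-D3(BJ)/def2-TZVP//B3LYP-D3(BJ)/def2-SVP in the gas phase that comes to 22.2 kcal/mol. The blind forecast of 19.0 kcal/mol for the barrier in electronic energy with zero-point energy above the complex of the two partners at B3LYP-D3(BJ)/def2-TZVP//B3LYP-D3(BJ)/def2-SVP in the gas phase was 3.2 kcal/mol too low.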